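Bonds to make and break, read straight off the drawing: `CCC[C:6]1=[CH:9][CH2:10][CH2:12][CH:2]=[C:13]1C.Cl[C:5]#[CH:8]>>CCC[c:6]1[cH:9][cH:10][cH:12][cH:2][c:13]1C.Cl[CH:5]=[CH2:8]`. The step drawn here, read from left to right, is a transfer of two hydrogens from a cyclohexadiene to an alkyne, drawn as one step. New on the product side are H10-C8 and H12-C5; gone are H10-C10 and C12-H12. Now, who is who. The hydrocarbon on the left is a six-membered carbon ring with two double bonds. Those double bonds are C6-C9 and C2-C13, linked through C13-C6, with a propyl group on C6 and a methyl group on C13. C10 and C12 are the ring's two methylene carbons, bonded to each other: C10 carries H10 and a second hydrogen, C12 carries H12 and a second hydrogen. The partner is chloroacetylene, with chlorine on C5, a hydrogen on C8 and a triple bond C8-C5. On the right, the ring is a benzene ring with the propyl and methyl groups on neighbouring carbons, C6 and C13, and C10 and C12 are ring carbons with one hydrogen each. The other product is chloroethene: C8-C5 is drawn double, C5 holds chlorine and the former H12, and C8 holds its original hydrogen and the former H10. Reaction energies are differences between the separate, relaxed molecules of the two sides; the comparison is of electronic energies in the gas phase; the two levels differ in how the energy is computed, not in the structures: the geometries are those of B3LYP-D3(BJ)/def2-SVP. This step's reaction energy reads -60.6 kcal/mol at B3LYP-D3(BJ)/def2-SVP and -59.9 kcal/mol at B3LYP-D3(BJ)/def2-TZVP; that is a shift of +0.7 kcal/mol. Within the class, over 46 counted steps, the median shift is +0.9 kcal/mol, with eight of ten between +0.6 kcal/mol and +1.4 kcal/mol; this step is among those counted and lies inside that span. For a further step of this class, the estimate of the reaction energy at B3LYP-D3(BJ)/def2-TZVP is the value at B3LYP-D3(BJ)/def2-SVP plus 0.9 kcal/mol; 0.5 kcal/mol is the margin, as far as that span reaches from the median; it is the shift's spread that the margin measures: how near either level comes to the true value is another matter; a margin of more than half the median (0.5 kcal/mol on 0.9 kcal/mol) leaves the sign of the shift settled in eight cases of ten and its size open between +0.6 kcal/mol and +1.4 kcal/mol: what carries over is which way, not how far. This step by the rule: -60.6 kcal/mol plus 0.9 kcal/mol comes to -59.7 kcal/mol, against -59.9 kcal/mol at B3LYP-D3(BJ)/def2-TZVP, a gap of 0.2 kcal/mol, inside the margin; without the median shift the two values lie 0.7 kcal/mol apart.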